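`FC(F)(F)[C:8]([CH:6]=[CH2:2])=[CH2:7].O=C1C=C(Br)C(=O)[CH:4]=[CH:1]1`

The question is what exchanging the trifluoromethyl group on C8 of a butadiene for a chloro group does to the barrier and the transition state of its addition to bromobenzoquinone.

In the trifluoromethyl member the reaction is `FC(F)(F)[C:8]([CH:6]=[CH2:2])=[CH2:7].O=C1C=C(Br)C(=O)[CH:4]=[CH:1]1>>O=C1C=C(Br)C(=O)[C@H:4]2[CH2:7][C:8](C(F)(F)F)=[CH:6][CH2:2][C@@H:1]12`; in the chloro member it is `Cl[C:8]([CH:6]=[CH2:2])=[CH2:7].O=C1C=C(Br)C(=O)[CH:4]=[CH:1]1>>O=C1C=C(Br)C(=O)[C@@H:4]2[CH2:7][C:8](Cl)=[CH:6][CH2:2][C@H:1]12`. In both, C2 and C7 are the methylene ends of the diene. C1 and C4 are the two carbons of the quinone's unsubstituted double bond, each carrying one hydrogen and each bonded to a carbonyl carbon. Bromine stands on the quinone's other double bond, on neither of these two carbons. The varied group stands on C8, an atom that gains no new bond to the quinone but is bonded directly to C7, which does. C2-C1 and C7-C4 are the two new bonds. C6-C8 rises to a double bond, while C2-C6, C8-C7 and C1-C4 each drop to a single bond. The reacting atoms form a ring of six atoms at the transition state, with the exo shape in both members.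

The forecaster reasoned that the diene would give electron density to the quinone and that the barrier would depend on how well it did so. It expected the lone pairs of chlorine to donate into the diene. It reasoned that the trifluoromethyl group had no such lone pairs and would worsen the match with the quinone. The forecaster concluded that the chloro member should have the lower barrier, and it guessed a definite gap in that direction.

Barriers are counted from the separated molecules; unless something else is named they are given in electronic energy, in the gas phase, at ωB97M-V/def2-TZVP//B3LYP-D3(BJ)/def2-SVP. Now the two barriers. The blind forecast that the chloro member would have the lower barrier does not hold: the barrier in electronic energy above the separated molecules at ωB97M-V/def2-TZVP//B3LYP-D3(BJ)/def2-SVP in the gas phase for the chloro member, 16.0 kcal/mol, is higher than that for the trifluoromethyl member, 14.9 kcal/mol. As for the size of the gap, the blind forecast of 2.0 kcal/mol for the gap by which the chloro member would lie below the other, both barriers taken in electronic energy above the separated molecules at ωB97M-V/def2-TZVP//B3LYP-D3(BJ)/def2-SVP in the gas phase, came out 3.1 kcal/mol too large. In the calculation, the barrier in electronic energy above the separated molecules at ωB97M-V/def2-TZVP//B3LYP-D3(BJ)/def2-SVP in the gas phase of the trifluoromethyl member lies 1.1 kcal/mol below that of the chloro member.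

Next come the transition states. Bond orders are Wiberg bond orders in the IAO basis and charges are IAO charges, at B3LYP-D3(BJ)/def2-SVP. The transition state is early in both members. The new bond beside the varied group is C7-C4, and its partner at the other end of the diene is C2-C1. At the transition state of the trifluoromethyl member, C7-C4 and C2-C1 are about equally far along. Across the pair, the two members are about the same in the mean share of their change in bond order that the two forming bonds have made, the charge on C2, the charge on C1, the charge on C4 and the synchronicity, all at the transition state. What differs is C7 itself: the charge on C7 at the transition state of the trifluoromethyl member, -0.22 e, is more positive than that at the transition state of the chloro member, -0.25 e.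

The step ends at the ring-closed adducts, where the reaction energy in electronic energy between the separate, relaxed molecules of the two sides at ωB97M-V/def2-TZVP//B3LYP-D3(BJ)/def2-SVP in the gas phase for the trifluoromethyl member, -47.9 kcal/mol, is lower than that for the chloro member, -45.8 kcal/mol. Last, for the geometry's own method, the barrier in electronic energy above the separated molecules at B3LYP-D3(BJ)/def2-SVP in the gas phase for the chloro member, 9.6 kcal/mol, is higher than that for the trifluoromethyl member, 8.1 kcal/mol.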